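Read as drawn, the reactant `O=[C:3]1[CH2:7][CH:1]=[C:8](C2CCC2)[CH2:2][O:6]1` is a six-membered ring with a cyclobutyl group on C8. That carbon is one end of the ring's one carbon-carbon double bond, C1-C8, and the other end, C1, bears a single hydrogen. Beside C8 stands the methylene carbon C2, bonded to the ring oxygen O6. Beside C1 stands the methylene carbon C7, bonded to the carbonyl carbon C3. C3 carries the carbonyl oxygen and is bonded to O6, so the ester group of the ring spans C7 and C2. The reaction as drawn is `O=[C:3]1[CH2:7][CH:1]=[C:8](C2CCC2)[CH2:2][O:6]1>>O=[C:3]=[O:6].C1CC([C:8]([CH:1]=[CH2:7])=[CH2:2])C1`. As drawn, from left to right, this step is a retro-hetero-Diels-Alder loss of carbon dioxide from a 3,6-dihydro-2-pyranone to a diene.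

Two ring bonds break, C7-C3 and C2-O6. They lie on either side of the unit made up of C3 and O6, so these two atoms stay bonded and depart from the ring as one fragment, with the carbonyl oxygen still on C3. The other four ring atoms, C7, C1, C8 and C2, stay joined as an open chain. In that chain, C7-C1 rises to a double bond, C8-C2 rises to a double bond, and C1-C8 drops to a single bond. O6-C3 rises to a double bond. The products are carbon dioxide, `O=[C:3]=[O:6]`, in which C3 now bears two doubly bonded oxygens, and the diene `[CH2:7]=[CH:1][C:8](=[CH2:2])C1CCC1`, in which C7 and C2 are terminal methylene carbons, C1 keeps its hydrogen, and C8 bears the cyclobutyl group.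

Counted from the reactant at its lowest located minimum: electronic energies, gas phase, geometries from B3LYP-D3(BJ)/def2-SVP throughout. +5.6 kcal/mol: by so much this step's barrier moves from B3LYP-D3(BJ)/def2-SVP, 41.2 kcal/mol, to ωB97M-V/def2-TZVP, 46.8 kcal/mol. Its class, 476 steps computed alike, has a median of +5.8 kcal/mol for that change, with eight of ten from +4.9 kcal/mol to +7.3 kcal/mol: this step lies inside that span. A next step of this class computed alike: its barrier at B3LYP-D3(BJ)/def2-SVP plus the class's median, give or take 1.5 kcal/mol, is what to expect at ωB97M-V/def2-TZVP: it held in eight of ten or more of these steps. This step's own sum, 47.0 kcal/mol, misses its barrier at ωB97M-V/def2-TZVP by 0.2 kcal/mol: within the allowance.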